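`c1ccc(O[C:9]([CH:6]=[C:7]=[O:1])=[O:8])cc1.C[C:2](CF)=[O:4]`

What does one swap on C9, phenoxy for phenyl, do to the barrier and to the two new bonds?

I start from the drawings. The phenoxy member pairs `[O:1]=[C:7]=[CH:6][C:9](=[O:8])Oc1ccccc1` with the ketone `C[C:2](=[O:4])CF`. The phenyl member pairs `O=C=CC(=O)c1ccccc1` with that same ketone. The ketone's carbonyl carbon is C2 and its oxygen is O4.

Now I trace the bonds. Two bonds form: O8-C2 and C7-O4. The product of the phenoxy member is `C[C@:2]1(CF)[O:4][C:7](=[O:1])[CH:6]=[C:9](Oc2ccccc2)[O:8]1`, and the product of the phenyl member is `C[C@:2]1(CF)[O:4][C:7](=[O:1])[CH:6]=[C:9](c2ccccc2)[O:8]1`. Each holds a ring of six atoms. Along the chain, C9-C6 rises to a double bond, while O8-C9 and C6-C7 each drop to a single bond. C2-O4 drops to a single bond as well.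

Where does the group sit? It sits on C9. C9 forms no new bond of its own. It is bonded to O8, one end of a new bond. C7, an end of the other new bond, lies two bonds away from C9.

Two things are open. How high is the barrier with each group? And how do O8-C2 and C7-O4 stand at each transition state?

I need energies now. What follows is electronic energy at ωB97M-V/def2-TZVP on geometries from B3LYP-D3(BJ)/def2-SVP in the gas phase wherever nothing else is named, with each barrier counted from the separated molecules. In the calculation, going from the phenoxy member to the phenyl member lowers the barrier in electronic energy above the separated molecules at ωB97M-V/def2-TZVP//B3LYP-D3(BJ)/def2-SVP in the gas phase by 1.7 kcal/mol, from 5.0 kcal/mol to 3.3 kcal/mol.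

Next, the two transition states. The bond orders are of Wiberg's kind, in the IAO basis, at B3LYP-D3(BJ)/def2-SVP. As computed, the transition state is early in both members.

I begin with O8-C2, the bond at the oxygen on C9. How long is it in each member? O8-C2 at the transition state of the phenoxy member, 2.13 Å, is shorter than that bond at the transition state of the phenyl member, 2.24 Å. How far has it come? The share of its change in bond order that O8-C2 has made at the transition state of the phenoxy member, 22%, is larger than that at the transition state of the phenyl member, 14%.

Now I move along the chain to C7-O4. What is its length? C7-O4 at the transition state of the phenyl member, 1.98 Å, is longer than that bond at the transition state of the phenoxy member, 1.82 Å. And its progress? The share of its change in bond order that C7-O4 has made at the transition state of the phenyl member, 27%, is smaller than that at the transition state of the phenoxy member, 42%.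

I compare the two distances within each member. C7-O4 at the transition state of the phenoxy member, 1.82 Å, is shorter than O8-C2, 2.13 Å, and O8-C2 at the transition state of the phenyl member, 2.24 Å, is longer than C7-O4, 1.98 Å.

Where does each member end up? Computed for the whole step, the reaction energy in electronic energy between the separate, relaxed molecules of the two sides at ωB97M-V/def2-TZVP//B3LYP-D3(BJ)/def2-SVP in the gas phase for the phenyl member, -29.9 kcal/mol, is lower than that for the phenoxy member, -18.5 kcal/mol.

One more question: how far does the gap between the barriers hang on the method? By the same calculation, the barrier in electronic energy above the separated molecules at B3LYP-D3(BJ)/def2-SVP in the gas phase for the phenoxy member, -0.3 kcal/mol, is higher than that for the phenyl member, -2.7 kcal/mol.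

How does the barrier sit beside the C7-O4 distance at the transition state?

In this pair the lower barrier in electronic energy above the separated molecules at ωB97M-V/def2-TZVP//B3LYP-D3(BJ)/def2-SVP in the gas phase goes with the longer C7-O4 distance at the transition state.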